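`c1cc(-[c:4]2nc[cH:8][n:7][n:2]2)co1.Fc1cccc([C:5]#[CH:9])c1`

You have two bonds to make, C8-C5 and C4-C9, and two to break, C8-N7 and N2-C4, in this step: `c1cc(-[c:4]2nc[cH:8][n:7][n:2]2)co1.Fc1cccc([C:5]#[CH:9])c1>>Fc1cccc(-[c:5]2[cH:8]cn[c:4](-c3ccoc3)[cH:9]2)c1.[N:2]#[N:7]`. As drawn, from left to right, this step is a Diels-Alder reaction of a triazine or pyridazine with an alkyne in which dinitrogen leaves in the same kinetic step. From the saddle point the path followed at this level leads down to the aromatic ring and dinitrogen and passes the bicyclic adduct's geometry without stopping at a minimum. What is the ring on the left? It is a triazine, six atoms with three nitrogens and three carbons. N2 and N7 are bonded to each other. C4 is bonded to N2 and carries a furan ring, attached through a furan carbon that has no bond to the oxygen. C8 is bonded to N7 and carries a hydrogen. The third nitrogen, unlabelled, links C4 to an unlabelled ring carbon, and that carbon is bonded to C8. You can see that C4 and C8 stand across the ring from each other. And the partner? It is a terminal alkyne: C5 carries a phenyl ring with fluorine meta to the alkyne, and C9 carries a hydrogen. Which end goes where? C5, the carbon with the aryl group, bonds to C8, and C9, the carbon with the hydrogen, bonds to C4. N2 and N7 leave the ring as dinitrogen. What is new in the product? A pyridine ring, whose six atoms are C4, C9, C5, C8, the unlabelled carbon and the unlabelled nitrogen. C4 bears the furan ring, C5 bears the fluorophenyl ring, and C8 and C9 each bear a hydrogen. Barriers from the separated molecules, in electronic energy, in the gas phase, on geometries optimised at B3LYP-D3(BJ)/def2-SVP. This step's barrier is 25.8 kcal/mol at M06-2X/def2-TZVP and 24.5 kcal/mol at ωB97M-V/def2-TZVP: it moves by -1.3 kcal/mol. The 296 steps of its class computed alike show -0.5 kcal/mol in the median for that change, eight of ten between -1.0 kcal/mol and -0.1 kcal/mol: this step lies under the lower end of that span. The class's median move, -0.5 kcal/mol, is slight, and the allowance is what counts; the barrier at ωB97M-V/def2-TZVP of a next step computed alike is estimated by its barrier at M06-2X/def2-TZVP with the class's median added, give or take 0.5 kcal/mol: eight of ten or more of the steps counted came within the allowance. With nothing added this step's barrier at M06-2X/def2-TZVP lies 1.3 kcal/mol from the one at ωB97M-V/def2-TZVP; the class's median brings it to 25.3 kcal/mol, which is 0.8 kcal/mol off: outside the allowance. This step does not belong to the 296 steps counted.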